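A: Start from the drawings. The hydrogen member is `C[O:3][CH:4](O)[CH2:1][C:7]#N`, the hydroxy member is `C[O:3][CH:4](O)[CH:1](O)[C:7]#N`. In each, C4 bears a hydroxy group, a hydrogen and the methoxy oxygen O3, and C1 sits between C4 and the nitrile carbon C7.

B: And the one change?

A: The group on C1, a hydrogen or a hydroxy group. C1 is itself a reacting atom. The four atoms O3, C4, C1 and C7 make up the ring of the transition state. O3-C7 forms, C1-C7 breaks and C4-O3 breaks. The fragments are an enol and `COC#N`, as in `C[O:3][CH:4](O)[CH2:1][C:7]#N>>O[CH:4]=[CH2:1].C[O:3][C:7]#N`.

B: What would one say from the structures alone?

A: The forecaster pictured C1 as the atom that would carry an electron pair over toward C4. It reasoned that lone pairs of an oxygen on C1 would repel that density, and that the inductive pull of this oxygen would work against the release toward C4. The forecaster thought that contacts among the polar groups would tighten the reactant of the hydroxy member. The forecaster expected the hydrogen member to have the lower barrier, by a clear margin.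

B: Then the energies. Under which convention?

A: For everything that comes now, the level is ωB97M-V/def2-TZVP//B3LYP-D3(BJ)/def2-SVP in the gas phase and the energies are given in electronic energy, unless something else is named; a barrier is counted from the minimum at the reactant end of the path. For the two climbs, the calculation gives that the barrier in electronic energy above the minimum at the reactant end of the path at ωB97M-V/def2-TZVP//B3LYP-D3(BJ)/def2-SVP in the gas phase of the hydroxy member lies 14.8 kcal/mol below that of the hydrogen member.

B: On which member has the lower barrier?

A: The blind forecast that the hydrogen member would have the lower barrier does not hold: the barrier in electronic energy above the minimum at the reactant end of the path at ωB97M-V/def2-TZVP//B3LYP-D3(BJ)/def2-SVP in the gas phase for the hydroxy member, 59.2 kcal/mol, is lower than that for the hydrogen member, 74.0 kcal/mol. On the size of the gap: the blind forecast of 2.5 kcal/mol for the gap by which the hydrogen member would lie below the other, both barriers taken in electronic energy above the minimum at the reactant end of the path at ωB97M-V/def2-TZVP//B3LYP-D3(BJ)/def2-SVP in the gas phase, came out 17.3 kcal/mol too large.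

B: Now the transition states. What do bond order and charge mean here?

A: In what the calculation gives, the charges are IAO charges and the bond orders are of Wiberg's kind, in the IAO basis, at B3LYP-D3(BJ)/def2-SVP. The changed group stands on C1. The bond to ask about next is C1-C7.

B: How far has it come in each member?

A: By the calculation, the share of its change in bond order that C1-C7 has made at the transition state of the hydrogen member, 24%, is larger than that at the transition state of the hydroxy member, 17%. Within the hydrogen member, at the transition state of the hydrogen member, O3-C7 is further along than C1-C7, and C4-O3 is further along than C1-C7 at the transition state of the hydrogen member.

B: And within the hydroxy member?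

A: There the calculation finds that at the transition state of the hydroxy member, O3-C7 is further along than C1-C7, and at the transition state of the hydroxy member, C4-O3 is further along than C1-C7.

B: What sits on C1 itself?

A: As for its charge in the calculation, the charge on C1 at the transition state of the hydroxy member, 0.01 e, is more positive than that at the transition state of the hydrogen member, -0.33 e.

B: And the other ring atoms?

A: The calculation finds that the two members are about the same in the share of its change in bond order that O3-C7 has made, the share of its change in bond order that C4-O3 has made, the charge on C7, the charge on C4 and the charge on O3, all at the transition state. As to the place on the path, the transition state is central in both members.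

B: Where does the step end?

A: At the product end the calculation gives that the reaction energy in electronic energy between the minima at the two ends of the path at ωB97M-V/def2-TZVP//B3LYP-D3(BJ)/def2-SVP in the gas phase for the hydroxy member, 20.8 kcal/mol, is lower than that for the hydrogen member, 28.1 kcal/mol.

B: What does the geometry's own level give for the climbs?

A: The calculation gives a barrier for the hydrogen member of 67.7 kcal/mol in electronic energy above the minimum at the reactant end of the path at B3LYP-D3(BJ)/def2-SVP in the gas phase. Beside it stands a barrier for the hydroxy member of 53.0 kcal/mol in electronic energy above the minimum at the reactant end of the path at B3LYP-D3(BJ)/def2-SVP in the gas phase.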